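`COC(=O)[N:1]=[N+:9]=[N-:3].COC[CH:7]=[CH2:5]>>COC[C@@H:7]1[N:3]=[N:9][N:1](C(=O)OC)[CH2:5]1`

`COC(=O)[N:1]=[N+:9]=[N-:3].N#CC[CH:7]=[CH2:5]>>COC(=O)[N:1]1[N:9]=[N:3][C@H:7](CC#N)[CH2:5]1`

The pair shown is made of two reactions of a single class: each time, from left to right as drawn, a 1,3-dipolar cycloaddition of an azide to an alkene.

The methoxymethyl member and the cyanomethyl member start from one and the same azide, a chain of three nitrogens, N1, N9 and N3, with the ester group on N1. Each pairs it with an alkene in which C5 is the bare methylene end and C7 is the carbon that carries the substituent. That puts two molecules on the left-hand side of each reaction and one on the right-hand side, a five-membered ring of N1, N9, N3, C7 and C5. The right-hand side has two bonds that the left-hand side lacks: N1-C5 and N3-C7. No link between atoms is gone outright, but N1-N9 drops to a single bond, and so does C5-C7. The plus and minus charges drawn on N9 and N3 are gone from the right-hand side.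

The one change from member to member is the group on C7: methoxymethyl in one, cyanomethyl in the other. It sits directly on an atom whose bonds change, on the alkene carbon at the left and on the ring carbon bonded to N3 at the right. Each group touches C7 through a methylene, and the part that differs stands beyond that methylene.

Reaction energies are ranked with their signs, the more negative being the lower, and not ranked at 1.0 kcal/mol or less apart; the structures of reactants and products were optimised once, in the gas phase, and both media use them; a reaction energy is, for both members, the difference between the separate, relaxed molecules of the two sides, left-hand side subtracted from right-hand side; the level B3LYP-D3(BJ)/def2-SVP and electronic energy are common to the four reaction energies.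

The methoxymethyl member's reaction energy in the gas phase amounts to -31.5 kcal/mol, the cyanomethyl member's to -29.6 kcal/mol: the methoxymethyl member is lower in reaction energy by 1.9 kcal/mol.

The methoxymethyl member has a reaction energy of -32.4 kcal/mol in a conductor-like polarizable continuum model of toluene, the cyanomethyl member one of -31.0 kcal/mol; the difference comes to 1.4 kcal/mol, and the lower value belongs to the methoxymethyl member.

Subtracting the methoxymethyl member's reaction energy from the cyanomethyl member's gives the energy of a formal exchange: the cyanomethyl member's reaction forwards, the methoxymethyl member's backwards.

Between the gas phase and the conductor-like model of toluene the shifts in reaction energy are -0.9 kcal/mol for the methoxymethyl member, -1.4 kcal/mol for the cyanomethyl member; with its sign, the difference is +1.9 kcal/mol before and +1.4 kcal/mol after the change, 0.5 kcal/mol apart.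

For this class the count runs over 837 pairs, which draw on 758 reactions: signs aside, the median is 0.5 kcal/mol for a reaction energy's shift and 0.3 kcal/mol for a difference's change, and 0.7 kcal/mol bounds the change in eight pairs out of ten; a lower member is named in the gas phase in 574 pairs; in the conductor-like model of toluene that member stays lower in 541, gives way in none, and the call is too close in 33; the pairs counted for the class include this pair.

For a pair of the class that was not counted, the difference in the gas phase is kept as the estimate in the conductor-like model of toluene, with 0.7 kcal/mol either way covering eight cases out of ten; the lower member stays the lower in 541 of 574 pairs that can be ranked; a difference changes by 0.3 kcal/mol in the median, a reaction energy on its own shifts by 0.5 kcal/mol: more, though not twice as much; the 0.7 kcal/mol reflects how the differences scatter, not how accurate the continuum model is.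

In this pair the difference changes by 0.5 kcal/mol, within the rule's 0.7 kcal/mol; the ranking is the same both times: the methoxymethyl member lies lower in the gas phase and in the conductor-like model of toluene.

How often such an estimate holds was counted on some computed cases of the class; for further cases it may hold less often.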